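`CO[C@H:4]1[C:2](=O)[CH:5]=[C:6]1c1cccc(C#N)c1`

Bonds to account for, as drawn: C2-C4 breaks, and that is the only bond lost. Nothing new forms between atoms that were apart. The remaining changes are shifts of bond order along the same carbon chain: C6-C4 rises to a double bond, C5-C6 drops to a single bond, and C2-C5 rises to a double bond, all in the same step. Whole reaction for reference: `CO[C@H:4]1[C:2](=O)[CH:5]=[C:6]1c1cccc(C#N)c1>>CO/[CH:4]=[C:6](/c1cccc(C#N)c1)[CH:5]=[C:2]=O`.

The reactant, `CO[C@H]1C(=O)C=C1c1cccc(C#N)c1`, is a four-membered carbon ring that holds a ketone and one ring double bond.

Going round it with the labels: C2 is the carbonyl carbon, and its oxygen is its only substituent. One neighbour of C2 is C4, the saturated ring carbon, a stereocentre that carries a methoxy group and one hydrogen. The other neighbour of C2 is C5, an alkene carbon with one hydrogen. C6 is the second alkene carbon and closes the ring back to C4. It carries the aryl group, a phenyl ring with a cyano group meta to the point of attachment. Nothing in the methoxy group, the aryl ring or the cyano group is among the bonds that change.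

The product, `CO/[CH:4]=[C:6](\[CH:5]=[C:2]=O)c1cccc(C#N)c1`, is an open chain that runs C4, C6, C5, C2, and the four-membered ring is gone. C2 ends up as the central carbon of a ketene unit, with C5 on one side and its oxygen on the other. C5 keeps its hydrogen and stands between that ketene unit and C6. C6 keeps the aryl group, cyano group included, and now sits in the alkene of the chain. C4 is the other end of the chain and keeps the methoxy group and its hydrogen. Its stereocentre is gone, and the product is drawn with a defined geometry at the C6-C4 double bond.

59 reactions that we have computed ourselves make up a card of this reaction's class: each, as drawn, an electrocyclic ring opening of a cyclobutenone to a vinylketene, each with a path that joins its two ends; all of them are computed here along the path that forms the new stereogenic double bond in the (E) form, and have an aryl or hetaryl group as their varied group. The level is ωB97M-V/def2-TZVP//B3LYP-D3(BJ)/def2-SVP in the gas phase, the energies are electronic, and a barrier counts from the minimum at the reactant end of the path. The card's barriers have a median of 29.2 kcal/mol; eight of ten lie between 24.1 kcal/mol and 37.2 kcal/mol. With each member left out in turn, the median of the others misses its barrier by 4.5 kcal/mol on the mean and comes within two kcal/mol for 20% of them. Made without this reaction, the estimate is 29.1 kcal/mol. The barrier from the calculation itself is 37.0 kcal/mol. Against the card's middle eight tenths this barrier lies inside the span. At 7.9 kcal/mol too low, the estimate's miss is larger than the card's mean error of 4.5 kcal/mol. At the saddle point, C2-C4 measures 2.11 Å to 2.17 Å in eight of ten of the card's reactions, 2.13 Å by the card's estimate and 2.10 Å in the calculation. By how far its bonds have changed, this is a central transition state.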